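Let's begin at the reactant end of the path, where every bond stands as drawn, and read the structures together. Here is the step: `COC(=O)c1ccc[c:1]2c1[c:6]([C:3](=[O:5])[O-:7])[n:10][o:9]2>>COC(=O)c1ccc[c:1]([O-:9])c1[C:6]#[N:10].[C:3](=[O:5])=[O:7]`.

Take the left side atom by atom. You have a benzene ring fused to a five-membered ring. That five-membered ring holds C1, O9, N10, C6 and one further fusion carbon, and O9 and N10 are bonded to each other. C6 carries the carboxylate group, whose carbon is C3. C3 holds O5 by a double bond and O7 by a single bond, and the formal negative charge is drawn on O7. The ester group stands on the benzene ring, on the carbon next to the fusion carbon that holds C6.

Now look at the right side. Two bonds break as drawn, C3-C6 and N10-O9, and no new bond between separate atoms appears. C3 now stands with O5 and O7 in carbon dioxide, with two double bonds. C6 and N10 are joined by a triple bond in a cyano group. O9 stays on C1. The formal negative charge, drawn on O7 on the left, is drawn on O9 on the right. The five-membered ring is open, and only the six-membered ring remains. Three groups stand in a row on that ring: the ester group, the cyano group in the middle, and O9.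

The step drawn here, read from left to right, is a Kemp decarboxylation, in which a 1,2-benzisoxazole-3-carboxylate loses carbon dioxide in one step as the N-O bond breaks.

You need two conventions for the walk along the path. Unless something else is named, an energy here is an electronic energy at B3LYP-D3(BJ)/ma-def2-SVP (with p functions on hydrogen) in a conductor-like polarizable continuum model of acetonitrile, and a barrier is counted from the minimum at the reactant end of the path; the geometries were optimised in that medium too. Charges are IAO charges and bond orders are Wiberg bond orders in the IAO basis. The path has a single stage.

Keep your eye on C3-C6 and N10-O9. At 50% of the stretch of the path in which the bonds change the electronic energy at B3LYP-D3(BJ)/ma-def2-SVP (with p functions on hydrogen) in a conductor-like polarizable continuum model of acetonitrile is 21.3 kcal/mol above the minimum at the reactant end of the path, with C3-C6 at 1.86 Å (bond order 0.47), N10-O9 at 2.03 Å (0.41).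

Where does the transition state lie? The transition state lies at 52% of the stretch of the path in which the bonds change.

How far have the bond changes come there? Judged by how far the bond changes have come at the transition state, 56% on average (under 40% early, over 60% late), the transition state is central; the per cent of the stretch says where it lies on the way, which is another measure.

How high is the barrier? The calculation gives a barrier of 21.3 kcal/mol in electronic energy above the minimum at the reactant end of the path at B3LYP-D3(BJ)/ma-def2-SVP (with p functions on hydrogen) in a conductor-like polarizable continuum model of acetonitrile. Beside it stands a barrier of 27.5 kcal/mol in electronic energy above the minimum at the reactant end of the path at ωB97M-V/def2-TZVP//B3LYP-D3(BJ)/ma-def2-SVP (with p functions on hydrogen) in a conductor-like polarizable continuum model of acetonitrile.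

What do C3-C6 and N10-O9 look like further along? At 75% of the stretch of the path in which the bonds change the electronic energy at B3LYP-D3(BJ)/ma-def2-SVP (with p functions on hydrogen) in a conductor-like polarizable continuum model of acetonitrile is 15.5 kcal/mol above the minimum at the reactant end of the path, with C3-C6 at 2.11 Å (bond order 0.18), N10-O9 at 2.24 Å (0.15).

At 75% of that stretch the path is not yet at its end: the energy there lies 40.2 kcal/mol above the minimum at the product end of the path. For the whole step the calculation gives a -24.7 kcal/mol reaction energy in electronic energy between the minima at the two ends of the path at B3LYP-D3(BJ)/ma-def2-SVP (with p functions on hydrogen) in a conductor-like polarizable continuum model of acetonitrile.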